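`[CH:2]#[N+:8][S-:7].C[C:1](C)=[CH:5]c1ccncc1>>C[C:1]1(C)[CH:2]=[N:8][S:7][C@H:5]1c1ccncc1`

`[CH:2]#[N+:8][S-:7].C[C:1](C)=[CH:5]C=O>>C[C:1]1(C)[CH:2]=[N:8][S:7][C@@H:5]1C=O`

The two reactions shown share their class: either one, taken from left to right as drawn, is a 1,3-dipolar cycloaddition of a nitrile sulfide to an alkene.

The 4-pyridyl member and the formyl member differ in one group: C5 carries a 4-pyridyl group in the one and a formyl group in the other. The formyl group is bound to C5 through its carbonyl carbon, the 4-pyridyl group through the ring carbon opposite the ring nitrogen. Each left-hand side holds two molecules. One is the nitrile sulfide, the same in both members: a chain of C2, N8 and S7 with a hydrogen on C2, a triple bond C2-N8, a formal positive charge on N8 and a formal negative charge on S7. The other is the alkene, whose double bond C1-C5 joins C1, carrying two methyl groups, to C5, carrying a hydrogen and the varied group. Each right-hand side holds one neutral molecule with a five-membered ring. Going round, this ring reads C1, C2, N8, S7, C5. Two bonds are new there: C2-C1 and S7-C5. C1-C5 drops to a single bond, C2-N8 is drawn as a double bond, and the two formal charges are gone. The varied group stays on C5, an atom whose bonds change, next to C1 on both sides and next to S7 on the right-hand side.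

Two reaction energies within 1.0 kcal/mol of each other are too close to call; otherwise the more negative one is named as the lower; only the level changes; the reaction energies stay electronic and in the gas phase; right-hand side less left-hand side, taken between the separate, relaxed molecules of the two sides: that is either member's reaction energy; at neither level is a structure relaxed again: reactants and products stand as optimised at B3LYP-D3(BJ)/def2-SVP.

The 4-pyridyl member's reaction energy at M06-2X/def2-TZVP amounts to -44.9 kcal/mol, the formyl member's to -44.1 kcal/mol; the two differ by 0.8 kcal/mol: too close to call.

The 4-pyridyl member has a reaction energy of -50.9 kcal/mol at ωB97M-V/def2-TZVP, the formyl member one of -49.1 kcal/mol: a difference of 1.8 kcal/mol, and the 4-pyridyl member lies lower.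

Subtracting the 4-pyridyl member's reaction energy from the formyl member's gives the energy of a formal exchange: the formyl member's reaction forwards, the 4-pyridyl member's backwards.

On going from M06-2X/def2-TZVP to ωB97M-V/def2-TZVP the reaction energy of the 4-pyridyl member shifts by -6.0 kcal/mol, the one of the formyl member by -5.0 kcal/mol; the difference between the two changes by 1.0 kcal/mol, from +0.8 kcal/mol to +1.8 kcal/mol.

From 621 reactions of this class 1,131 pairs were formed and counted: this change of level shifts a reaction energy by 6.0 kcal/mol and the difference within a pair by 0.4 kcal/mol, median sizes; in eight pairs out of ten the difference changes by at most 0.8 kcal/mol; a lower member can be named at M06-2X/def2-TZVP in 890 pairs: at ωB97M-V/def2-TZVP the same member is lower in 823, the other in none, and the call is too close in 67; this pair is one of the pairs counted for the class.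

Looking ahead to the next pair of this class, the difference at ωB97M-V/def2-TZVP can be put equal to the one at M06-2X/def2-TZVP, a rule that is off by 0.8 kcal/mol or less eight times out of ten; the ranking is kept in 823 of 890 ranked pairs; for a single reaction energy the median shift is 6.0 kcal/mol: at least twice a difference's 0.4 kcal/mol; whether either level is right in itself, these counts do not say.

Carried over unchanged, this pair's difference would be off by 1.0 kcal/mol, outside the 0.8 kcal/mol allowed; no ranking can be given at M06-2X/def2-TZVP; at ωB97M-V/def2-TZVP the 4-pyridyl member is the lower.

How often such an estimate holds was counted on some computed cases of the class; for further cases it may hold less often.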